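Two bonds have to form in `C/[C:3](C(=O)C(F)(F)F)=[S+:7]\[O-:5].FC(F)(F)[C:4]#[CH:1]>>C[C@:3]1(C(=O)C(F)(F)F)[S:7][O:5][C:4](C(F)(F)F)=[CH:1]1`: C3-C1 and O5-C4. Let's read the partners. In `C/[C:3](C(=O)C(F)(F)F)=[S+:7]\[O-:5]`, C3 bears a methyl group and a carbonyl group that ends in a trifluoromethyl group. S7 carries the formal plus charge and O5 the formal minus. In `FC(F)(F)[C:4]#[CH:1]`, C1 and C4 share the triple bond, C4 holds the trifluoromethyl group and C1 holds a hydrogen. As drawn, C3-S7 drops to a single bond and C1-C4 ends as a double bond. What closes? A ring of five atoms, running C3, S7, O5, and then the two carbons of the former triple bond.

Now notice that the two ends of that triple bond differ. Can you turn the partner round? You can, and that gives `C/[C:3](C(=O)C(F)(F)F)=[S+:7]\[O-:5].FC(F)(F)[C:4]#[CH:1]>>C[C@@:3]1(C(=O)C(F)(F)F)[S:7][O:5][CH:1]=[C:4]1C(F)(F)F`, where C3-C4 and O5-C1 are the bonds that form. You now have a fork, and it needs names. Call one way the substituted carbon at oxygen path, with C4 joined to O5. The substituted carbon at oxygen path: this sulfine has two forms, and this step starts from the one with the larger group on carbon across from the oxygen; its barrier and reaction energy count from that form alone. Call the other way the substituted carbon at carbon path, with C4 joined to C3. The substituted carbon at carbon path: this sulfine has two forms, and this step starts from the one with the larger group on carbon across from the oxygen; its barrier and reaction energy count from that form alone.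

You have three questions to settle. How long are the forming bonds at each saddle point? How high is each barrier? And what separates the two saddle points?

Start with the lengths. In both paths the reacting atoms form a ring of five atoms at the transition state, and the carbonyl group on C3 is s-cis. The optimised structure of one path has C3-C1 at 2.26 Å and O5-C4 at 2.07 Å at the transition state of the substituted carbon at oxygen path. Its rival has C3-C4 at 2.34 Å and O5-C1 at 2.00 Å at the transition state of the substituted carbon at carbon path.

What about the heights? Unless something else is named, an energy here is an electronic energy at ωB97M-V/def2-TZVP on geometries from B3LYP-D3(BJ)/def2-SVP in the gas phase and a barrier is counted from the separated molecules. Setting the two paths side by side, from the substituted carbon at oxygen path to the substituted carbon at carbon path the barrier in electronic energy above the separated molecules at ωB97M-V/def2-TZVP//B3LYP-D3(BJ)/def2-SVP in the gas phase goes down by 1.2 kcal/mol, from 23.6 kcal/mol to 22.4 kcal/mol. The substituted carbon at carbon path is favoured over the substituted carbon at oxygen path, of the paths computed.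

So what separates the two saddle points? You need one convention here: the bond orders are of Wiberg's kind, in the IAO basis and the charges are IAO charges, at B3LYP-D3(BJ)/def2-SVP. Where do they stand along their paths? The transition state is early in both paths. How do the two forming bonds of the rival path compare? At the transition state of the substituted carbon at carbon path, O5-C1 and C3-C4 are about equally far along.

Next, look at the carbons of the triple bond. On one path the calculation has a charge of -0.19 e on C1 at the transition state of the substituted carbon at oxygen path and a charge of -0.01 e on C4. On the other it has a charge of -0.15 e on C4 at the transition state of the substituted carbon at carbon path and a charge of -0.06 e on C1. And the partner that brings C3 and O5? The two paths are about the same in the charge on C3 and the charge on O5, all at the transition state.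

What about the two rings at the end of the paths? The reaction energy in electronic energy between the separate, relaxed molecules of the two sides at ωB97M-V/def2-TZVP//B3LYP-D3(BJ)/def2-SVP in the gas phase on the substituted carbon at carbon path, -56.3 kcal/mol, is lower than that on the substituted carbon at oxygen path, -53.6 kcal/mol.

Last, look at the two barriers once more: the barrier in electronic energy above the separated molecules at B3LYP-D3(BJ)/def2-SVP in the gas phase on the substituted carbon at oxygen path, 13.8 kcal/mol, is higher than that on the substituted carbon at carbon path, 11.7 kcal/mol.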